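Let us take this case from the position of somebody who has only the drawings. What could the forecaster see? The reactant `N/[C:3](=[N:1]\O)[CH:4]1C[CH2:9]1`, the product `N[C:3]1=[CH:4]C[CH2:9][N:1]1O`, the list of bonds that change, the method and the medium. What could it not see? Any number from the calculation.

Read the drawings yourself before we go on. In the reactant, C3 carries an amino group, a double bond to N1 and the three-membered carbon ring through C4; N1 carries a hydroxyl group. In the product, C9 sits on N1 and a five-membered ring has closed. So C9-N1 forms and C4-C9 breaks. C4-C3 rises to a double bond, and C3-N1 drops to a single bond. The four reacting atoms make a ring of four at the transition state.

How did the forecaster reason from there? The forecaster pictured a tight, polarised four-centre arrangement. It reasoned that C4-C9 would have to be almost gone before N1 could reach C9. It thought that C9 would meet the imine at a poor angle, and it expected this to make the step costly. Opening the small ring should help, the forecaster argued, but it judged that this help would not be enough for an easy step. The forecaster thought the amino and hydroxyl groups would each work slightly against the step, and it judged that neither would be decisive. For the geometry, it expected C4-C9 to be stretched beyond bonding distance, with C9-N1 long as well. Weighing the ring opening against the unfavourable geometry, it expected a transition state of central character.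

Now to the calculation, and a word on conventions before any number: barriers are counted from the reactant as the data set optimised it on its own; unless something else is named they are given in electronic energy, in the gas phase, at B3LYP-D3/TZVP. The RGD1 data set reports no path followed from this saddle point at a DFT level; it assigned the saddle point to this reaction with a trained classifier; the energies, at B3LYP-D3/TZVP, are the set's own, and the bond orders and charges are ours, at B3LYP-D3(BJ)/def2-SVP on the set's geometries.

What does the saddle point look like? The calculation gives 2.34 Å for C9-N1 and 2.19 Å for C4-C9 at the transition state. To say how much bonding stands behind these distances you need a definition: the bond orders are of Wiberg's kind, in the IAO basis and the charges are IAO charges, at B3LYP-D3(BJ)/def2-SVP on the data set's geometries. With that, the calculation gives a bond order of 0.31 for C9-N1 at the transition state and a bond order of 0.48 for C4-C9. The other two bonds of the four-membered ring show a bond order of 1.27 for C4-C3 and a bond order of 1.47 for C3-N1. On how far each has come: C9-N1 has made 32% of its change in bond order, and C4-C9 has made 51% of its change in bond order. On the average of the pair: the two forming and breaking bonds have made 42% of their change in bond order on average.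

How high is the climb? The calculation gives a barrier in electronic energy at B3LYP-D3/TZVP in the gas phase (above the reactant as the data set optimised it on its own) that comes to 54.4 kcal/mol. For the balance of the two sides it gives a 0.4 kcal/mol reaction energy in electronic energy at B3LYP-D3/TZVP in the gas phase (between the molecules of the two sides, each as the data set optimised it on its own). For the way back it gives a 54.1 kcal/mol reverse barrier in electronic energy at B3LYP-D3/TZVP in the gas phase (above the product as the data set optimised it on its own).

Now the verdicts, item by item. On the breaking bond: the blind forecast of 2.20 Å for C4-C9 at the transition state was 0.01 Å too long, which counts as a hit. On the forming bond: the forecast of 2.10 Å for C9-N1 was 0.24 Å too short. On the character of the transition state: the blind forecast that the transition state would be central holds: this is a central transition state. On the barrier: the blind forecast of 42.0 kcal/mol for the barrier in electronic energy at B3LYP-D3/TZVP in the gas phase (above the reactant as the data set optimised it on its own) was 12.4 kcal/mol too low.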